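In `[CH:5]#[N+:4][CH2-:9].CCS[CH:6]=[CH2:1]>>CCS[C@H:6]1[CH:5]=[N:4][CH2:9][CH2:1]1`, an ethylsulfanyl group sits on C6 of the alkene, while C1 at the other end of the double bond is a bare methylene carbon. As drawn, from left to right, this step is a 1,3-dipolar cycloaddition of a nitrile ylide to an alkene. In the ylide `[CH:5]#[N+:4][CH2-:9]`, C5 carries one hydrogen and a triple bond to N4, which bears the formal positive charge; C9, a methylene carbon with the formal negative charge, is bonded to N4. The partner `[CH2:1]=[CH:6]SCC` is ethyl vinyl sulfide. The product `CCS[C@H:6]1[CH:5]=[N:4][CH2:9][CH2:1]1` is a five-membered cyclic imine. New on the product side are two carbon-carbon bonds: C5-C6 forms at one end of the alkene and C9-C1 forms at the other. C6-C1 drops to a single bond. The triple bond of the ylide is a double bond in the product, and the formal charges on N4 and C9 are gone. C6 is a stereocentre, drawn in one configuration. The comparison is of electronic energies in the gas phase; the two levels differ in how the energy is computed, not in the structures: the geometries are those of B3LYP-D3(BJ)/def2-SVP; each reaction energy is taken between the separate, relaxed molecules of the two sides. This step's reaction energy is -70.3 kcal/mol at B3LYP-D3(BJ)/def2-SVP and -76.2 kcal/mol at ωB97M-V/def2-TZVP: a shift of -5.9 kcal/mol. Among the 262 steps counted for this class, the median shift is -6.6 kcal/mol and eight of ten fall between -7.9 kcal/mol and -5.8 kcal/mol; among those counted, this step lies inside that span. On a further step of the class, take 6.6 kcal/mol off its reaction energy at B3LYP-D3(BJ)/def2-SVP to estimate the one at ωB97M-V/def2-TZVP, give or take 1.3 kcal/mol (how far that span reaches from its median); the margin tells how well the one level can stand in for the other in this class, not how accurate either is. This step by the rule: -70.3 kcal/mol less 6.6 kcal/mol comes to -76.9 kcal/mol; the calculation at ωB97M-V/def2-TZVP has -76.2 kcal/mol; the difference, 0.7 kcal/mol, is inside the margin.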